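Student: When somebody quotes the barrier of this cycloaddition, which number do they mean?

Tutor: Let us start from the two molecules as drawn. The diene `[CH2:7]=[CH:4]/[CH:6]=[CH:1]/Cl` carries a chlorine atom on C1, and its other end, C7, is a plain methylene carbon. The partner `CO[C:2]1=[CH:9]CCC1=O` is a ring of five atoms. Its double bond joins C2 and C9. C2 bears the methoxy group and stands next to the carbonyl carbon, while C9 bears a hydrogen and is linked to a ring methylene. In this step C7-C2 forms and C1-C9 forms. C7-C4, C6-C1 and C2-C9 each drop to a single bond, and C4-C6 rises to a double bond. The product is `CO[C@]12CC=C[C@@H](Cl)[C@H]1CCC2=O`, and the reacting atoms form a ring of six at the endo transition state.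

A forecaster who saw only these structures reasoned that the carbonyl group should activate the double bond. It reasoned that the methoxy group on C2 would give electron density back and blunt that activation. The chlorine on C1 was thought to deactivate the diene mildly. The diene would also have to twist into its reactive form on the way up. The forecaster concluded that the barrier should lie somewhat above that of a plain activated case. For the reaction energy it reasoned that turning two pi bonds into two sigma bonds should release much energy. It expected the new quaternary carbon, the fused framework and the lost conjugation of chlorine and methoxy to take some of that back.

Now the convention: barriers are counted from the separated molecules; unless something else is named they are given in electronic energy, in the gas phase, at ωB97M-V/def2-TZVP//B3LYP-D3(BJ)/def2-SVP. For this saddle point the calculation finds a barrier in electronic energy above the separated molecules at ωB97M-V/def2-TZVP//B3LYP-D3(BJ)/def2-SVP in the gas phase that comes to 20.6 kcal/mol. On the height of the climb, the blind forecast of 24.0 kcal/mol for the barrier in electronic energy above the separated molecules at ωB97M-V/def2-TZVP//B3LYP-D3(BJ)/def2-SVP in the gas phase came out 3.4 kcal/mol too high. The two sides of the equation are separated by a reaction energy of -38.9 kcal/mol in electronic energy between the separate, relaxed molecules of the two sides at ωB97M-V/def2-TZVP//B3LYP-D3(BJ)/def2-SVP in the gas phase. The blind forecast of -33.0 kcal/mol for the reaction energy in electronic energy between the separate, relaxed molecules of the two sides at ωB97M-V/def2-TZVP//B3LYP-D3(BJ)/def2-SVP in the gas phase came out 5.9 kcal/mol too high.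

The starting point of the count is the next choice. The two partners form a complex on their way to the saddle point, and from there one obtains a barrier in electronic energy above the complex of the two partners at ωB97M-V/def2-TZVP//B3LYP-D3(BJ)/def2-SVP in the gas phase that comes to 22.3 kcal/mol. At the geometry's own level, counted from the complex of the two partners the barrier in electronic energy at B3LYP-D3(BJ)/def2-SVP in the gas phase is 5.2 kcal/mol higher than counted from the separated molecules. The depth of the complex is no sharp number here: in a double-zeta basis close partners borrow each other's basis functions, and that lowers both the complex and the transition state by a few kcal/mol against the separated molecules.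

The other choice is the level of theory, with the geometries kept as they are: on the geometries optimised at B3LYP-D3(BJ)/def2-SVP, the saddle point's and those of the minima on both sides, the barrier in electronic energy above the separated molecules in the gas phase comes to 11.9 kcal/mol at B3LYP-D3(BJ)/def2-SVP, 24.8 kcal/mol at B3LYP/6-31G(d), 17.5 kcal/mol at B3LYP-D3(BJ)/def2-TZVP, 19.9 kcal/mol at M06-2X/def2-TZVP and 20.6 kcal/mol at ωB97M-V/def2-TZVP. Seen as shifts, going from B3LYP-D3(BJ)/def2-SVP to B3LYP-D3(BJ)/def2-TZVP//B3LYP-D3(BJ)/def2-SVP, in electronic energy in the gas phase, raises the barrier, counted from the separated molecules, by 5.7 kcal/mol. With another functional, going from B3LYP-D3(BJ)/def2-SVP to M06-2X/def2-TZVP//B3LYP-D3(BJ)/def2-SVP, in electronic energy in the gas phase, raises the barrier, counted from the separated molecules, by 8.0 kcal/mol. Finally, going from B3LYP-D3(BJ)/def2-SVP to B3LYP/6-31G(d)//B3LYP-D3(BJ)/def2-SVP, in electronic energy in the gas phase, raises the barrier, counted from the separated molecules, by 12.9 kcal/mol.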